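`C[C:3]1=[CH:6]C[CH:2]=[CH:8]1.FC(F)(F)[CH:9]=[O:4]>>C[C:3]1=[CH:8][C@H:2]2C[C@@H:6]1[C@@H:9](C(F)(F)F)[O:4]2`

`COC(=O)[C:3]1=[CH:6]C[CH:2]=[CH:8]1.FC(F)(F)[CH:9]=[O:4]>>COC(=O)[C:3]1=[CH:8][C@H:2]2C[C@@H:6]1[C@@H:9](C(F)(F)F)[O:4]2`

The pair shown is made of two reactions of a single class: from left to right as drawn, a hetero-Diels-Alder reaction of a diene with a heterodienophile each time.

One group separates the two reactions: the methyl member has a methyl group on C3, and the methoxycarbonyl member has a methoxycarbonyl group there. On the left-hand side of each stand two molecules. One is a five-membered carbon ring in which C3 is double-bonded to C6, C2 is double-bonded to C8, and a methylene carbon joins C6 to C2. The other is a carbonyl compound in which C9 is double-bonded to O4 and bears a trifluoromethyl group. On the right-hand side of each stands one bicyclic molecule: a ring of six atoms, C2, C8, C3, C6, C9 and O4, bridged between C2 and C6 by that methylene carbon.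

For both members, C6-C9 forms and C2-O4 forms; neither bond exists on the left-hand side. C3-C8 rises to a double bond. C6-C3 drops to a single bond, as do C8-C2 and C9-O4, and the three double bonds of the left-hand side are gone.

The changed group sits on C3 on both sides. C3 is itself an atom whose bonds change, in C3-C8 and C6-C3, and it is bonded to C6, one end of the new bond C6-C9. C8 stands between C3 and C2, the carbon end of the new bond C2-O4.

Neither the level nor the medium changes: each number is a reaction energy at B3LYP-D3(BJ)/def2-SVP in the gas phase; lower means further towards the negative; at 1.0 kcal/mol or less apart, two reaction energies are too close to call; reactants and products keep the structures optimised at B3LYP-D3(BJ)/def2-SVP, where their harmonic frequencies are computed as well; for both members the reaction energy is taken between the separate, relaxed molecules of the two sides, right-hand side less left-hand side; free energy is meant at 298.15 K, with each molecule as an ideal gas at 1 atm; where two molecules become one, the free motion of two is traded for vibration in one, and the entropy so lost puts the reaction energy in free energy above the electronic one.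

For the reaction energy in electronic energy the calculation returns -20.6 kcal/mol for the methyl member and -19.4 kcal/mol for the methoxycarbonyl member; the difference comes to 1.2 kcal/mol, and the lower value belongs to the methyl member.

In free energy, -1.1 kcal/mol is computed as the reaction energy of the methyl member, 0.1 kcal/mol as that of the methoxycarbonyl member: a difference of 1.2 kcal/mol, and the methyl member lies lower.

The difference, the methoxycarbonyl member's reaction energy less the methyl member's, is what a formal exchange would cost or give: the methoxycarbonyl member's reaction forwards together with the methyl member's backwards.

Between electronic energy and free energy the shifts in reaction energy are +19.5 kcal/mol for the methyl member, +19.5 kcal/mol for the methoxycarbonyl member; the difference is +1.2 kcal/mol both times: unchanged to the tenth.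

Within the class (479 counted pairs from 470 reactions), this change of the kind of energy shifts a reaction energy by 18.9 kcal/mol and the difference within a pair by 0.3 kcal/mol, median sizes; in eight pairs out of ten the difference changes by at most 0.7 kcal/mol; ranking is possible in electronic energy for 337 pairs: in free energy the ranking comes out the same in 317, opposite in none, too close to call in 20; that count includes this pair.

In the case of one more pair from this class, no correction is applied: the difference in electronic energy is taken over in free energy, and eight times out of ten that misses by 0.7 kcal/mol or less; the lower member stays the lower in 317 of 337 pairs that can be ranked; one reaction energy alone shifts by 18.9 kcal/mol in the median, at least double the 0.3 kcal/mol of a difference; agreement between the two settings is counted; the accuracy of the harmonic treatment is a separate matter.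

In this pair the difference is the same to the tenth at both settings, within the rule's 0.7 kcal/mol; in electronic energy as in free energy, the lower reaction energy belongs to the methyl member.

How often such an estimate holds was counted on some computed cases of the class; for further cases it may hold less often.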